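Which bonds change in the step `C[S@:2]([CH2:7][C:3](c1ccco1)=[CH2:8])=[O:4]>>C[S:2][O:4][CH2:8][C:3](c1ccco1)=[CH2:7]`, how far have they come at the transition state, and how high is its barrier? Sulfur S2 carries the methyl group, the oxygen O4 and the methylene carbon C7. C7 is bonded to C3, which carries the furan ring and is double-bonded to the terminal methylene carbon C8. The furan ring therefore sits on the central carbon of the allyl unit, next to both of its ends. Reading across to the product, C8-O4 forms and C7-S2 breaks, while C3-C7 rises to a double bond, C8-C3 drops to a single bond and S2-O4 drops to a single bond. As drawn, from left to right, this step is a [2,3]-sigmatropic rearrangement of an allylic sulfoxide or selenoxide (the Mislow-Evans type). At the transition state the reacting atoms S2, O4, C8, C3 and C7 form a ring of five atoms.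

By bond order is meant the Wiberg bond order in the IAO basis, by charge the IAO charge, at B3LYP-D3(BJ)/def2-SVP. From the structures one would expect the sulfoxide oxygen to act as a good nucleophile toward the alkene end at C8. The forecaster reasoned that sulfur would give up C7 readily because the departing allyl unit would join a conjugated system with the furan, but this premise is mistaken: the furan is already conjugated with the alkene and, on the central carbon, is only cross-conjugated with the departing unit. The forecaster pictured a loose and slightly polar transition state. The forecaster reasoned that this character would favour advanced cleavage of C7-S2 before C8-O4 was fully made. C7-S2 should therefore be the bond further along in its change of bond order. At the transition state C7-S2 should be well stretched and C8-O4 should be fairly short. The forecaster judged the barrier height from the kind of rearrangement.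

The optimised saddle point has 2.04 Å for C8-O4 and 2.44 Å for C7-S2 at the transition state. For scale, the two ends of the path offer C7-S2 measuring 1.88 Å at the reactant end of the path and C8-O4 measuring 1.43 Å at the product end of the path. On the forming bond, the blind forecast of 2.05 Å for C8-O4 at the transition state was 0.01 Å too long, which counts as a hit. The forecast of 2.35 Å for C7-S2 was 0.09 Å too short, which counts as a hit.

How far has each bond come? C8-O4 stands at 38% of its change in bond order, and C7-S2 stands at 53% of its change in bond order. The blind forecast that C7-S2 would be further along than C8-O4 at the transition state has the numbers leaning in its favour: they put C7-S2 ahead, though not by enough on every measure for a firm call. Around the ring, the saddle point carries a bond order of 1.39 for C3-C7 at the transition state, a bond order of 1.40 for C8-C3 and a bond order of 1.16 for S2-O4. On average the two forming and breaking bonds stand at 46% of their change in bond order, and this is a central transition state.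

What remains is the height of the climb and the place where the step ends. Energies are given in electronic energy at ωB97M-V/def2-TZVP//B3LYP-D3(BJ)/def2-SVP in the gas phase, unless something else is named, and a barrier is counted from the minimum at the reactant end of the path. The calculation gives a 25.6 kcal/mol barrier in electronic energy above the minimum at the reactant end of the path at ωB97M-V/def2-TZVP//B3LYP-D3(BJ)/def2-SVP in the gas phase. The blind forecast of 21.0 kcal/mol for the barrier in electronic energy above the minimum at the reactant end of the path at ωB97M-V/def2-TZVP//B3LYP-D3(BJ)/def2-SVP in the gas phase was 4.6 kcal/mol too low. The path closes at the sulfenate ester with a reaction energy of -0.2 kcal/mol in electronic energy between the minima at the two ends of the path at ωB97M-V/def2-TZVP//B3LYP-D3(BJ)/def2-SVP in the gas phase. In solution an allylic sulfoxide is as a rule more stable than its sulfenate, so that rearrangement usually runs slightly uphill.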